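Acetyl member, then 4-(trifluoromethyl)phenyl member: `CC(=O)/[CH:2]=[CH:4]/[CH2:6][SiH3:9]>>CC(=O)[C@H:2]([CH:4]=[CH2:6])[SiH3:9]` and `FC(F)(F)c1ccc(/[CH:2]=[CH:4]/[CH2:6][SiH3:9])cc1>>FC(F)(F)c1ccc([C@@H:2]([CH:4]=[CH2:6])[SiH3:9])cc1`.

Each of the two reactions drawn here, read from left to right, is a 1,3-silyl shift of an allylsilane.

Same in both: an allyl chain of three carbons, drawn with a trans double bond between C2 and C4. C6 is the methylene carbon at the far end of the chain, and it carries the silyl group through Si9. C2 and C4 each hold one hydrogen.

The bond changes are shared too. Si9-C2 forms and Si9-C6 breaks. C4-C2 drops to a single bond and C6-C4 rises to a double bond. Si9 keeps its three hydrogens throughout.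

The one thing that differs is the group on C2, which sits directly on an atom that gains a bond. The acetyl member has a ketone carbon bonded straight to C2, and that carbon bears the oxygen and a methyl group. The 4-(trifluoromethyl)phenyl member has a benzene ring bonded to C2 through one ring carbon. Its trifluoromethyl group stands para to that carbon, away from the reacting atoms.

Products, as drawn: C2 is a stereocentre bearing a hydrogen, the silyl group, the acetyl or aryl group, and a vinyl group made of C4 and C6. C6 ends up as a terminal methylene.

Two barriers that lie 1.0 kcal/mol or less apart count as too close to call; the zero of both barriers is the reactant at its lowest located minimum; the barriers are told at B3LYP-D3(BJ)/def2-SVP, in the gas phase, all of them; one set of geometries, from B3LYP-D3(BJ)/def2-SVP, serves both kinds of energy, and the harmonic frequencies come from there too; 298.15 K and 1 atm, ideal gas, are the conditions of the free energies.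

In electronic energy one finds a barrier of 43.0 kcal/mol for the acetyl member and of 47.5 kcal/mol for the 4-(trifluoromethyl)phenyl member: the two lie 4.5 kcal/mol apart, and the acetyl member has the lower barrier.

For the acetyl member the barrier in free energy is 43.1 kcal/mol, for the 4-(trifluoromethyl)phenyl member it is 48.1 kcal/mol; between the two lies a gap of 5.0 kcal/mol, the acetyl member being the lower.

The acetyl member's barrier moves by +0.1 kcal/mol from electronic energy to free energy, the 4-(trifluoromethyl)phenyl member's by +0.6 kcal/mol; the gap, the 4-(trifluoromethyl)phenyl member's barrier less the acetyl member's, goes from +4.5 kcal/mol to +5.0 kcal/mol: a move of 0.5 kcal/mol.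

Over 245 counted pairs, made of 186 reactions of this class, by size, the median move is 0.4 kcal/mol for a barrier and 0.3 kcal/mol for a gap, and eight gaps of ten move by 0.6 kcal/mol or less; the order that is called in electronic energy, in 158 pairs, stands in free energy in 145, is turned round in none and is too close to call in 13; the count holds this pair too.

When a further pair of the class is taken up, the gap in electronic energy stands for the gap in free energy, give or take 0.6 kcal/mol in eight cases of ten; against a gap's 0.3 kcal/mol, a barrier's own median move is 0.4 kcal/mol: more, but not twice as much; the 0.6 kcal/mol comes from the spread of the gaps' moves and holds nothing of the error of the harmonic treatment.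

This pair's gap moves by 0.5 kcal/mol, within the 0.6 kcal/mol that eight of ten keep; the pair's order holds: the acetyl member has the lower barrier in electronic energy and in free energy.

How often such an estimate holds was counted on some computed cases of the class; for further cases it may hold less often.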